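One ester group and two methyl groups mark the two partners in `COC(=O)[CH:7]=[N+:2]=[N-:4].C[C:8](C)=[CH2:1]>>COC(=O)[C@H:7]1[N:2]=[N:4][C:8](C)(C)[CH2:1]1`. The ester group stands on C7 through its carbonyl carbon, and C7 also carries one hydrogen and is doubly bonded to N2. N2 bears a formal positive charge and is doubly bonded in turn to the terminal N4, which bears a formal negative charge. These three atoms, C7, N2 and N4, make up the diazo unit of `COC(=O)C=[N+]=[N-]`. In the other partner, `[CH2:1]=[C:8](C)C`, the double bond C1-C8 joins a methylene end, C1, to C8, and both methyl groups stand on C8, which carries no hydrogen.

The diazo unit has two ends, C7 and N4, and the alkene has two ends, C1 and C8, so four atoms are available for pairing. The product `COC(=O)[C@@H:7]1[CH2:1][C:8](C)(C)[N:4]=[N:2]1` shows which ends meet: C7 is joined to C1, and N4 is joined to C8. The two bonds that form are C7-C1 and N4-C8. C7-N2 drops to a single bond, and C1-C8 drops to a single bond. The drawing has a double bond between the two nitrogens on both sides of the arrow, and the formal charges of the left side are gone on the right. No atom leaves and no hydrogen changes place: both nitrogens stay, now inside a five-membered ring of C7, N2, N4, C8 and C1.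

The groups end up apart in that ring. The ester group stands on the ring carbon next to N2, the two methyl groups stand on the ring carbon next to N4, and the methylene C1 lies between C7 and C8. With a hydrogen, the ester group, N2 and C1 around it, C7 is a stereocentre, drawn in one configuration. At the transition state the reacting atoms form a ring of five atoms, and the ester's carbonyl group is s-trans to the reacting double bond C7-N2.

Energies are electronic, at B3LYP-D3(BJ)/def2-SVP; the barrier is counted from the complex of the two partners; each number in a solvent rests on single points at the gas-phase geometries and is set against the gas phase; 0.5 kcal/mol or less counts as about the same. The saddle point in question is the one at which C7-C1 and N4-C8 form. The calculation gives a barrier of 21.6 kcal/mol in the gas phase. In the conductor-like model acetonitrile raises the barrier by 0.6 kcal/mol and toluene raises it by 0.3 kcal/mol: the second counts as about the same as in the gas phase. In SMD acetonitrile raises the barrier by 0.3 kcal/mol and toluene raises it by 0.1 kcal/mol: both count as about the same as in the gas phase. For each solvent the two continuum models, the conductor-like one and SMD, give barriers within 0.5 kcal/mol of each other. The charges are IAO charges. The labelled atoms are C7, N2 and N4 of the diazo unit and C1 and C8 of the alkene, where C7-C1 and N4-C8 form, C7-N2 drops to a single bond and C1-C8 drops to a single bond. The labelled atoms bear 0.30 e less charge, whatever its sign, at the transition state than at the reactant end of the path. Of every 100 steps computed alike whose labelled atoms bear over 0.10 e less charge, signs aside, at the transition state, acetonitrile in the conductor-like model lowers the barrier in 31, leaves it about the same in 37 and raises it in 32: this step is one of the 32 with the higher barrier; in SMD acetonitrile leaves this step's barrier about the same.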